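Let us start with what we can read off the board. We draw two nitrile oxides, `CC[C:5]#[N+:4][O-:2]` and `[O-:2][N+:4]#[C:5]C(F)(F)F`, and one alkene partner, methyl vinyl sulfide, `[CH2:7]=[CH:1]SC`. In both dipoles the chain of reacting atoms runs C5, N4, O2, with a formal plus on N4 and a formal minus on O2. The alkene carbon C1 carries the methylthio group through its sulfur, and C7 is the bare methylene end. C5-C1 forms and O2-C7 forms, so two new bonds appear and a ring of five atoms closes: C1, C5, N4, O2, C7. We write the ethyl member out in full: `CC[C:5]#[N+:4][O-:2].CS[CH:1]=[CH2:7]>>CC[C:5]1=[N:4][O:2][CH2:7][C@@H:1]1SC`. The one thing we change is the group on C5: ethyl in one member, trifluoromethyl in the other. That group sits directly on an atom that gains a bond.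

What should that change do? The forecaster reasoned that ethyl would be a weak donor, leaving the dipole close to neutral. The forecaster argued that trifluoromethyl would pull strongly on the dipole and lower its accepting orbital. It expected the sulfur to raise the donating orbital of the alkene. The forecaster concluded that donation from the alkene into the dipole should govern the forming C5-C1 bond. A trifluoromethyl group should sharpen that match. It reasoned that polarisation at C5 would pass fairly directly into the barrier. The forecaster expected the trifluoromethyl member to have the lower barrier and guessed how wide the gap would be.

For the calculation, unless something else is named, an energy here is an electronic energy at ωB97M-V/def2-TZVP on geometries from B3LYP-D3(BJ)/def2-SVP in the gas phase, and a barrier is counted from the separated molecules. The blind forecast that the trifluoromethyl member would have the lower barrier holds: the barrier in electronic energy above the separated molecules at ωB97M-V/def2-TZVP//B3LYP-D3(BJ)/def2-SVP in the gas phase for the ethyl member, 16.0 kcal/mol, is higher than that for the trifluoromethyl member, 14.4 kcal/mol. On the size of the gap, the blind forecast of 3.0 kcal/mol for the gap by which the trifluoromethyl member would lie below the other, both barriers taken in electronic energy above the separated molecules at ωB97M-V/def2-TZVP//B3LYP-D3(BJ)/def2-SVP in the gas phase, came out 1.4 kcal/mol too large, which counts as a hit. From one member to the other, the calculation finds that the barrier in electronic energy above the separated molecules at ωB97M-V/def2-TZVP//B3LYP-D3(BJ)/def2-SVP in the gas phase of the trifluoromethyl member lies 1.6 kcal/mol below that of the ethyl member. A second pair of barriers belongs on the board: the barrier in electronic energy above the separated molecules at B3LYP-D3(BJ)/def2-SVP in the gas phase for the trifluoromethyl member, 9.2 kcal/mol, is lower than that for the ethyl member, 11.1 kcal/mol.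

Now we turn to the saddle points themselves. In each member the reacting atoms form a ring of five atoms at the transition state. We look at the two forming bonds, C5-C1 at the atom that carries the group and O2-C7 at the other end of the dipole. The ethyl member shows C5-C1 at 2.18 Å and O2-C7 at 2.27 Å at the transition state of the ethyl member. The trifluoromethyl member shows C5-C1 at 2.18 Å and O2-C7 at 2.37 Å at the transition state of the trifluoromethyl member. To compare progress we need one definition: by bond order is meant the Wiberg bond order in the IAO basis, at B3LYP-D3(BJ)/def2-SVP. The two members are about the same in the C5-C1 distance, the mean share of their change in bond order that the two forming bonds have made and the synchronicity, all at the transition state. The transition state is early in both members. At the end of the step, the reaction energy in electronic energy between the separate, relaxed molecules of the two sides at ωB97M-V/def2-TZVP//B3LYP-D3(BJ)/def2-SVP in the gas phase for the trifluoromethyl member, -53.7 kcal/mol, is lower than that for the ethyl member, -47.4 kcal/mol.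

What about the barrier and the O2-C7 distance in this pair?

In this pair the lower barrier in electronic energy above the separated molecules at ωB97M-V/def2-TZVP//B3LYP-D3(BJ)/def2-SVP in the gas phase goes with the longer O2-C7 distance at the transition state.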